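`C[N:4]1[CH:5]=[CH:6][CH:9](O)[NH:3]1`

Two bonds have to break, and it is worth naming them before anything is believed about them: C9-C6 breaks and N4-C5 breaks. The starting molecule, `C[N:4]1[CH:5]=[CH:6][CH:9](O)[NH:3]1`, is a five-membered ring in which N4 carries a methyl group and C9 carries a hydroxyl group, with N3 lying between those two atoms. Cut the ring at those two places and the C5 and C6 atoms leave as `[CH:5]#[CH:6]`. The remaining three ring atoms stay joined as `C/[N:4]=[NH+:3]/[CH-:9]O`, drawn with a positive formal charge on N3 and a negative one on C9. In the drawings C5-C6 rises to a triple bond and N3-N4 rises to a double bond. So much can be read from the structures, and none of it says what the step costs.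

What must be fixed before an energy means anything? The convention: what follows is electronic energy at B3LYP-D3(BJ)/def2-SVP in the gas phase wherever nothing else is named, with each barrier counted from the minimum at the reactant end of the path. The saddle point and both minima were optimised there, and each further level is a single point on those same structures.

How high is the saddle point at the geometry's own level? The answer is a barrier of 75.9 kcal/mol in electronic energy above the minimum at the reactant end of the path at B3LYP-D3(BJ)/def2-SVP in the gas phase. And where does the far end of the path lie? The optimised minima are separated by a 67.1 kcal/mol reaction energy in electronic energy between the minima at the two ends of the path at B3LYP-D3(BJ)/def2-SVP in the gas phase.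

A sceptic asks next what belongs to the dispersion correction alone. Leaving it out yields a barrier of 75.9 kcal/mol in electronic energy above the minimum at the reactant end of the path at B3LYP/def2-SVP//B3LYP-D3(BJ)/def2-SVP in the gas phase. Stated as a shift, at B3LYP-D3(BJ)/def2-SVP, in electronic energy, the D3(BJ) dispersion term moves the barrier, counted from the minimum at the reactant end of the path, by 0.0 kcal/mol, which counts as about the same. For the two ends of the path the uncorrected result is a 64.8 kcal/mol reaction energy in electronic energy between the minima at the two ends of the path at B3LYP/def2-SVP//B3LYP-D3(BJ)/def2-SVP in the gas phase.

What does a different level make of the same structures? One answer is a barrier of 79.9 kcal/mol in electronic energy above the minimum at the reactant end of the path at M06-2X/def2-TZVP//B3LYP-D3(BJ)/def2-SVP in the gas phase. Against the starting point, in electronic energy in the gas phase, the change from B3LYP-D3(BJ)/def2-SVP to M06-2X/def2-TZVP//B3LYP-D3(BJ)/def2-SVP raises the barrier, counted from the minimum at the reactant end of the path, by 4.0 kcal/mol. Between the two minima this single point finds a 69.8 kcal/mol reaction energy in electronic energy between the minima at the two ends of the path at M06-2X/def2-TZVP//B3LYP-D3(BJ)/def2-SVP in the gas phase.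

One level is still to be asked. Its single points produce a barrier of 82.3 kcal/mol in electronic energy above the minimum at the reactant end of the path at ωB97M-V/def2-TZVP//B3LYP-D3(BJ)/def2-SVP in the gas phase, and alongside it a 72.2 kcal/mol reaction energy in electronic energy between the minima at the two ends of the path at ωB97M-V/def2-TZVP//B3LYP-D3(BJ)/def2-SVP in the gas phase. How does that barrier stand against the geometry's own level? Here, in electronic energy in the gas phase, the change from B3LYP-D3(BJ)/def2-SVP to ωB97M-V/def2-TZVP//B3LYP-D3(BJ)/def2-SVP raises the barrier, counted from the minimum at the reactant end of the path, by 6.4 kcal/mol.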